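`CC(=O)OCc1cn[c:2]([O:9]/[CH:5]=[N:7]/C)nc1`

In both members the ring carbon C2 stands between two ring nitrogens and carries O9. O9 is joined to C5, which bears a hydrogen and a double bond to N7, and N7 bears a methyl group. The acetoxymethyl member is drawn as `CC(=O)OCc1cn[c:2]([O:9]/[CH:5]=[N:7]/C)nc1>>CC(=O)OCc1cn[c:2]([N:7](C)[CH:5]=[O:9])nc1`. C2-N7 forms and C2-O9 breaks in the same step, which leaves the ring on N7. In the drawing, O9-C5 rises to a double bond and C5-N7 drops to a single bond.

The one change lies away from these atoms. The acetoxymethyl partner `C/[N:7]=[CH:5]/[O:9][c:2]1ncc(COC(C)=O)cn1` and the isobutyl partner `C/[N:7]=[CH:5]/[O:9][c:2]1ncc(CC(C)C)cn1` differ only in the group on the ring carbon opposite C2. That ring carbon gains and loses no bond, and it stands next to no atom that does. Each group is tied to it through a methylene carbon.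

The forecaster pictured negative charge gathering on the ring at the transition state, also at the carbon that carries the varied group. The forecaster reasoned that neither group could pass on charge through conjugation with the ring. The ester oxygen should make the acetoxymethyl group a weak acceptor of that charge. The isobutyl group should work faintly in the opposite direction. The forecaster judged that an influence passed through a methylene would be small. The two barriers were expected to come out the same, with the acetoxymethyl member marginally lower.

Here the level is ωB97M-V/def2-TZVP//B3LYP-D3(BJ)/def2-SVP in the gas phase, energies are told in electronic energy and a barrier is measured from the reactant at its lowest located minimum, save where something else is named. The blind forecast that the two barriers would come out about the same does not hold: the barrier in electronic energy above the reactant at its lowest located minimum at ωB97M-V/def2-TZVP//B3LYP-D3(BJ)/def2-SVP in the gas phase for the isobutyl member, 36.8 kcal/mol, is higher than that for the acetoxymethyl member, 34.5 kcal/mol. On the size of the effect, the blind forecast of 0.6 kcal/mol for the gap between the two barriers in electronic energy above the reactant at its lowest located minimum at ωB97M-V/def2-TZVP//B3LYP-D3(BJ)/def2-SVP in the gas phase came out 1.7 kcal/mol too small. In the calculation, the barrier in electronic energy above the reactant at its lowest located minimum at ωB97M-V/def2-TZVP//B3LYP-D3(BJ)/def2-SVP in the gas phase of the acetoxymethyl member lies 2.3 kcal/mol below that of the isobutyl member.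

Next come the transition states of the two members. The bond orders are of Wiberg's kind, in the IAO basis and the charges are IAO charges, at B3LYP-D3(BJ)/def2-SVP. The questions are how long C2-N7 and C2-O9 are at each saddle point, and what charge sits on C2, O9 and N7. In the optimised structures, the two members are about the same in the C2-N7 distance, the C2-O9 distance, the charge on C2, the charge on O9 and the charge on N7, all at the transition state. Along the path, the transition state is central in both members.

The step ends in the product, `CC(=O)OCc1cnc(N(C)C=O)nc1` for the acetoxymethyl member and `CC(C)Cc1cnc(N(C)C=O)nc1` for the isobutyl member. For that end of the path, the reaction energy in electronic energy between the reactant and the product, each at its lowest located minimum at ωB97M-V/def2-TZVP//B3LYP-D3(BJ)/def2-SVP in the gas phase for the isobutyl member, -23.6 kcal/mol, and that for the acetoxymethyl member, -24.4 kcal/mol, are about the same. The calculation also has a second pair of barriers: the barrier in electronic energy above the reactant at its lowest located minimum at B3LYP-D3(BJ)/def2-SVP in the gas phase for the acetoxymethyl member, 33.4 kcal/mol, is lower than that for the isobutyl member, 35.3 kcal/mol.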